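Let us start with what sits on the reacting atoms in the step we have drawn on the board: `COc1cccc([C:2](=[CH2:4])[CH2:3][O:7][C:5](OC)=[S:1])c1>>COc1cccc([C:2]([CH2:4][S:1][C:5](OC)=[O:7])=[CH2:3])c1`. On the left, C2 carries a benzene ring with a methoxy group meta to C2. C2 is double bonded to the terminal methylene C4 and single bonded to the methylene C3. C3 holds O7, and O7 is joined to C5. C5 carries a methoxy group of its own and is double bonded to S1. On the right, the same benzene ring stands on C2, which is now double bonded to C3. C4 holds S1, and C5 is double bonded to O7.

Reading across the arrow, S1-C4 forms and O7-C3 breaks. C5-O7 rises to a double bond, and so does C3-C2. S1-C5 drops to a single bond, and C2-C4 drops to a single bond. As drawn, from left to right, this step is a concerted [3,3] rearrangement of an O-allylic thiono compound to the S-allylic thiolo compound. In the calculation, the reacting atoms form a ring of six atoms at the transition state, and its shape is a chair.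

The word barrier can stand for several numbers at one saddle point, and we want to be careful about what we write beside it. How high is this saddle point? From which minimum do we count? What becomes of the number when the same structures go to another level? And where does the step lead?

We fix our convention first: energies are given in electronic energy at ωB97M-V/def2-TZVP//B3LYP-D3(BJ)/def2-SVP in the gas phase, unless something else is named, and a barrier is counted from the reactant at its lowest located minimum. On that convention, the step has a barrier of 31.2 kcal/mol in electronic energy above the reactant at its lowest located minimum at ωB97M-V/def2-TZVP//B3LYP-D3(BJ)/def2-SVP in the gas phase.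

Now the starting point of the count. The minimum at the reactant end of the path is a starting point of its own. Counted from there, the calculation has a barrier of 27.5 kcal/mol in electronic energy above the minimum at the reactant end of the path at ωB97M-V/def2-TZVP//B3LYP-D3(BJ)/def2-SVP in the gas phase.

Next we hold the geometries fixed and change the level. The barrier in electronic energy above the reactant at its lowest located minimum in the gas phase, always with the saddle point and the minima on both sides as optimised at B3LYP-D3(BJ)/def2-SVP, comes to 26.2 kcal/mol at B3LYP-D3(BJ)/def2-SVP, 25.4 kcal/mol at B3LYP-D3(BJ)/6-31G(d), 31.2 kcal/mol at M06-2X/6-311+G(d,p), 30.6 kcal/mol at ωB97X-D/6-311+G(d,p) and 31.2 kcal/mol at ωB97M-V/def2-TZVP.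

We can now go through the shifts one at a time. For the first, set against B3LYP-D3(BJ)/def2-SVP, B3LYP-D3(BJ)/6-31G(d)//B3LYP-D3(BJ)/def2-SVP moves the barrier, counted from the reactant at its lowest located minimum, by 0.8 kcal/mol, which counts as about the same, both in electronic energy in the gas phase. For the second, set against B3LYP-D3(BJ)/def2-SVP, M06-2X/6-311+G(d,p)//B3LYP-D3(BJ)/def2-SVP raises the barrier, counted from the reactant at its lowest located minimum, by 5.0 kcal/mol, both in electronic energy in the gas phase. For the third, set against B3LYP-D3(BJ)/def2-SVP, ωB97X-D/6-311+G(d,p)//B3LYP-D3(BJ)/def2-SVP raises the barrier, counted from the reactant at its lowest located minimum, by 4.4 kcal/mol, both in electronic energy in the gas phase.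

That leaves the far end of the path, the thiolo compound on the right of the board. The step has a -14.9 kcal/mol reaction energy in electronic energy between the minima at the two ends of the path at ωB97M-V/def2-TZVP//B3LYP-D3(BJ)/def2-SVP in the gas phase. It also has a -13.1 kcal/mol reaction energy in electronic energy between the minima at the two ends of the path at B3LYP-D3(BJ)/def2-SVP in the gas phase.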